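In `CCC/[C:9](C)=[S+:4]/[O-:2]`, C9 carries a methyl group and a propyl group and is drawn with a double bond to S4. S4 bears a formal positive charge, and O2, bonded to S4, bears a formal negative charge. The sequence C9, S4, O2 therefore has a carbon at one end and an oxygen at the other. In `c1cc([C:7]#[CH:3])co1`, C7 and C3 are joined by a triple bond. C3 is the terminal alkyne carbon and bears a hydrogen. C7 is attached to a carbon of the furan ring, and one ring carbon lies between that attachment point and the ring oxygen. None of the furan atoms carries a label, and the ring passes through the step as drawn.

The drawn product is `CCC[C@:9]1(C)[S:4][O:2][CH:3]=[C:7]1c1ccoc1`. Reading across the arrow, two bonds form: C9-C7 and O2-C3. The carbon end of the first reactant thus meets the alkyne carbon that bears the furan ring, and the oxygen end meets the terminal carbon. C9-S4 drops to a single bond, and C7-C3 drops to a double bond. S4-O2 is drawn as a single bond on both sides of the arrow, and the formal charges on S4 and O2 are absent from the product. The new ring of the product holds five atoms: C9, S4, O2, C3 and C7. Both new bonds belong to one step, and at its saddle point the reacting atoms form a ring of five atoms. What remains is the height of the barrier of this step.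

Each number in a solvent rests on single points at the gas-phase geometries, in electronic energy at B3LYP-D3(BJ)/def2-SVP, and is set against the gas phase; the barrier is counted from the complex of the two partners; up to 0.5 kcal/mol counts as about the same. The calculation gives this step a barrier of 21.7 kcal/mol in the gas phase. In the drawn product, C9 is a stereocentre bearing the methyl group, the propyl group, S4 and C7. In acetonitrile the conductor-like model raises the barrier by 2.4 kcal/mol and SMD raises it by 2.0 kcal/mol. In toluene the conductor-like model raises the barrier by 1.3 kcal/mol and SMD raises it by 1.0 kcal/mol. C3 keeps its hydrogen in the drawn product, and C7 keeps the furan ring. Acetonitrile leaves the barrier 1.1 kcal/mol above where toluene leaves it, both in the conductor-like model. Charges are IAO charges. The labelled atoms are the carbon C9, the sulfur S4, the oxygen O2 and the two alkyne carbons C7 and C3, and at them C9-C7 and O2-C3 form, C9-S4 drops to a single bond and C7-C3 drops to a double bond. At the transition state the labelled atoms bear 0.51 e less charge, signs aside, than at the reactant end of the path. Of every 100 steps computed alike whose labelled atoms bear over 0.10 e less charge, signs aside, at the transition state, acetonitrile in the conductor-like model lowers the barrier in 31, leaves it about the same in 35 and raises it in 34: this step is one of the 34 with the higher barrier; in SMD acetonitrile raises this step's barrier. The def2-SVP basis is too small for the bonds of oxidised sulfur. On the same geometries the more reliable ωB97M-V/def2-TZVP gives this step a gas-phase barrier of 30.0 kcal/mol.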